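Before any number, what do the drawn structures settle? In `CC(C)C/[CH:3]=[CH:4]/[CH2:9][O:5][C:8](C)=[CH2:1]`, C8 carries a methyl group, is double-bonded to the methylene end C1, and is joined to O5. O5 leads to C9, a methylene group, and C9 is bonded to C4. C4 is double-bonded to C3, and C3 carries an isobutyl group, trans to C9 across that double bond. C1, C4 and C9 carry hydrogens and no other substituent.

Which bonds have to change? The whole change is written in `CC(C)C/[CH:3]=[CH:4]/[CH2:9][O:5][C:8](C)=[CH2:1]>>CC(C)C[C@@H:3]([CH2:1][C:8](C)=[O:5])[CH:4]=[CH2:9]`. C1-C3 forms and O5-C9 breaks. C8-O5 rises to a double bond, and so does C9-C4. C1-C8 drops to a single bond, and so does C4-C3.

Does that leave any fork at all? The bonds leave none: the two computed paths make and break the same ones. The fork lies in the shape of the ring of six reacting atoms at the transition state, a boat on one path and a chair on the other. The boat path ends in `[CH2:9]=[CH:4][C@H:3]([CH2:1][C:8](C)=[O:5])CC(C)C` and the chair path in `[CH2:9]=[CH:4][C@@H:3]([CH2:1][C:8](C)=[O:5])CC(C)C`, two structures that are mirror images, but the hand drawn is arbitrary: each path gives both enantiomers.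

What should a reader expect from the structures alone? The forecaster reasoned that a chair would stagger the six atoms, and it reasoned that a boat would eclipse two pairs of them. It thought that nothing on C1, C4 or C9 would penalize the chair. The forecaster assumed that the methyl group on C8 would affect both paths alike. It expected that the isobutyl group would cost little in the chair and add to the burden of the boat. The forecaster expected that the chair path would have the lower barrier. It also expected a clear gap, somewhat enlarged by the substituent.

For the energies, unless something else is named, an energy here is an electronic energy at ωB97M-V/def2-TZVP on geometries from B3LYP-D3(BJ)/def2-SVP in the gas phase, and a barrier is counted from the reactant at its lowest located minimum. The blind forecast that the chair path would have the lower barrier holds: the barrier in electronic energy above the reactant at its lowest located minimum at ωB97M-V/def2-TZVP//B3LYP-D3(BJ)/def2-SVP in the gas phase on the boat path, 36.1 kcal/mol, is higher than that on the chair path, 32.7 kcal/mol. Now the size of the gap. The blind forecast of 6.0 kcal/mol for the gap by which the chair path would lie below the other, both barriers taken in electronic energy above the reactant at its lowest located minimum at ωB97M-V/def2-TZVP//B3LYP-D3(BJ)/def2-SVP in the gas phase, came out 2.6 kcal/mol too large.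

Set side by side, the chair path is favoured over the boat path, of the paths computed, and the barrier in electronic energy above the reactant at its lowest located minimum at ωB97M-V/def2-TZVP//B3LYP-D3(BJ)/def2-SVP in the gas phase of the chair path lies 3.4 kcal/mol below that of the boat path.

Is there a visible difference at the saddle points to go with that gap? To speak of how far each bond has come, a convention has to be fixed: bond orders are Wiberg bond orders in the IAO basis and charges are IAO charges, at B3LYP-D3(BJ)/def2-SVP. Where along the path do the two saddle points stand? The transition state is central in both paths. Which of the two bonds has moved further, the one being made or the one being broken? At the boat transition state, O5-C9 is further along than C1-C3, and O5-C9 is further along than C1-C3 at the chair transition state. Can the progress of those bonds or the charges on the ring atoms tell the paths apart? The two paths are about the same in the share of its change in bond order that C1-C3 has made, the share of its change in bond order that O5-C9 has made, the charge on C1, the charge on O5, the charge on C9 and the charge on C3, all at the transition state.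

And the energy of the two products relative to the reactant? The reaction energy in electronic energy between the separate, relaxed molecules of the two sides at ωB97M-V/def2-TZVP//B3LYP-D3(BJ)/def2-SVP in the gas phase on the boat path, -18.4 kcal/mol, and that on the chair path, -18.4 kcal/mol, are about the same.

One check remains: what do the barriers come to at the level of the geometries? The barrier in electronic energy above the reactant at its lowest located minimum at B3LYP-D3(BJ)/def2-SVP in the gas phase on the boat path, 29.7 kcal/mol, is higher than that on the chair path, 27.1 kcal/mol.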